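`N#Cc1cccc(/[CH:8]=[CH:4]/[CH2:9][B:5](Cl)Cl)c1>>N#Cc1cccc([C@H:8]([CH:4]=[CH2:9])[B:5](Cl)Cl)c1`

`N#CC/[CH:8]=[CH:4]/[CH2:9][B:5](Cl)Cl>>N#CC[C@H:8]([CH:4]=[CH2:9])[B:5](Cl)Cl`

The two reactions drawn here belong to one class: read from left to right, each is a 1,3-borotropic shift of an allylboron compound.

The two structures differ in one group, the one on C8: a benzene ring carrying a cyano group meta to C8 in the 3-cyanophenyl member, and a methylene carbon carrying a cyano group in the cyanomethyl member. The rest of the two reactants is the same. Each reactant is an alkene, drawn trans across the C4-C8 double bond. C4 is bonded to the methylene carbon C9, and C9 is bonded to B5, a boron atom that also carries two chlorines. In both reactions the B5-C8 bond forms and the B5-C9 bond breaks. C4-C8 drops to a single bond, and C9-C4 rises to a double bond. The varied group sits directly on C8, an atom that gains a bond to boron. The cyano group of each member stands further off, and none of its bonds changes. Each product is a terminal alkene with C9 as its methylene end. Its C8 is a stereocentre bearing a hydrogen, the vinyl group made up of C4 and C9, the boron atom with its two chlorines, and the varied group.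

A barrier means, for both members, the height above the reactant at its lowest located minimum; two barriers that lie 1.0 kcal/mol or less apart count as too close to call; the level and the medium stay the same throughout: B3LYP-D3(BJ)/def2-SVP, in the gas phase; the geometries come from B3LYP-D3(BJ)/def2-SVP for both kinds of energy, the harmonic frequencies from the same level; for the free energies every molecule counts as an ideal gas at 1 atm and 298.15 K.

In electronic energy one finds a barrier of 26.2 kcal/mol for the 3-cyanophenyl member and of 24.7 kcal/mol for the cyanomethyl member; the cyanomethyl member's is the lower by 1.5 kcal/mol.

In free energy the barrier is 28.4 kcal/mol for the 3-cyanophenyl member and 26.9 kcal/mol for the cyanomethyl member; the cyanomethyl member's is the lower by 1.5 kcal/mol.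

The 3-cyanophenyl member's barrier moves by +2.2 kcal/mol from electronic energy to free energy, the cyanomethyl member's by +2.2 kcal/mol; the gap, the cyanomethyl member's barrier less the 3-cyanophenyl member's, stays at -1.5 kcal/mol: unchanged to the tenth.

Among 130 counted pairs that 95 reactions of the class form, the same change of the kind of energy moves a barrier by 2.2 kcal/mol in the median and a pair's gap by 0.5 kcal/mol, sizes without sign; eight of ten gaps move by 0.9 kcal/mol or less; where the gap is called in electronic energy, in 88 pairs, the order holds in free energy in 82, turns in none and is too close to call in 6; this pair is one of those counted.

If a further pair of this class is in question, what the gap is in electronic energy serves as the estimate in free energy, and eight of ten stay within 0.9 kcal/mol of that; a barrier by itself moves by 2.2 kcal/mol in the median, at least twice as far as a gap (0.5 kcal/mol); what is counted is what the change of the kind of energy does to a pair's gap, not the error of the harmonic treatment.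

Worked on this pair: a move of 0.0 kcal/mol, within the allowance of 0.9 kcal/mol; the cyanomethyl member has the lower barrier in electronic energy and in free energy alike: the order holds.

How often such an estimate holds was counted on some computed cases of the class; for further cases it may hold less often.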